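In this case the forecaster saw the structures at both ends of the step, the bonds that change, the level of theory, the medium and the question asked, and it saw no number of the calculation. It worked with no energy, no distance and no bond order in hand.

The step as drawn is `COC(OC)O[C:6](=[O:1])[N:2](C)[SiH3:9]>>COC(OC)O/[C:6]([O:1][SiH3:9])=[N:2]\C`. On the left, N2 carries a methyl group, the silyl group with Si9 and the carbonyl carbon C6, while C6 is double-bonded to O1 and single-bonded to an oxygen that leads on to a carbon bearing two methoxy groups. On the right, Si9 is bonded to O1, C6 keeps that outer oxygen, and N2 keeps its methyl group. The drawing settles these changes: Si9-O1 forms, and Si9-N2 breaks. N2-C6 rises to a double bond, and C6-O1 drops to a single bond. As drawn, from left to right, this step is a 1,3-shift of a silyl group from nitrogen to oxygen. The drawing leaves open how high the step lies and what its saddle point looks like.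

The forecaster pictured a cyclic arrangement in which silicon would be bound partially to nitrogen and oxygen at once. It reasoned that silicon would tolerate a hypervalent, five-coordinate situation far better than carbon. It also argued that the tight ring and the partial disruption of the pi system should cost energy. The forecaster reasoned that the oxygen on C6 would make O1 a good acceptor for silicon. The forecaster inferred a figure for the barrier from the balance of these considerations. The forecaster judged that the transition state should be central, with silicon roughly equidistant from N2 and O1. The two partial bonds to silicon were expected to be stretched beyond their normal values. It reasoned that the distance to O1 would lie just under the distance to N2, since a slightly shorter equilibrium length and a pull toward the product were expected for the silicon-oxygen bond.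

Between the two ends of the path the calculation locates a saddle point with a single imaginary frequency of 253i cm-1. The path runs in one stage. The motion in that mode involves both bonds to silicon. Si9-O1 makes up 53% of the stretching of the two forming and breaking bonds in the imaginary mode, and Si9-N2 makes up 47% of the stretching of the two forming and breaking bonds in the imaginary mode.

The distances begin with the bond to nitrogen. The starting structure has Si9-N2 at 1.79 Å at the reactant end of the path. The optimised saddle point has Si9-N2 at 2.02 Å at the transition state. The forecast of 2.00 Å for Si9-N2 proved 0.02 Å too short, which counts as a hit. On the oxygen side of silicon the same structure shows Si9-O1 at 1.92 Å, and the forecast of 1.94 Å for Si9-O1 proved 0.02 Å too long, which counts as a hit. Next comes Si9-O1 at 1.72 Å at the product end of the path.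

Distances alone leave the electronic side of the saddle point open. The bond orders are of Wiberg's kind, in the IAO basis and the charges are IAO charges, at B3LYP-D3(BJ)/def2-SVP. In these terms the saddle point carries Si9-N2 with a bond order of 0.45 at the transition state and Si9-O1 with a bond order of 0.45. Around C6 the same structure has N2-C6 with a bond order of 1.48 and C6-O1 with a bond order of 1.23. The charges can be read atom by atom. Silicon has 0.76 e on Si9 at the reactant end of the path and 0.80 e on Si9 at the transition state. Nitrogen shows -0.45 e on N2 at the reactant end of the path and -0.39 e on N2 at the transition state. The carbonyl oxygen bears -0.52 e on O1 at the reactant end of the path and -0.57 e on O1 at the transition state.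

How far have the bonds come at that point? Si9-N2 has made 49% of its change in bond order, and Si9-O1 has made 61% of its change in bond order. The two forming and breaking bonds have made 55% of their change in bond order on average. The blind forecast that the transition state would be central holds: this is a central transition state.

What remains is the height of the step. Unless something else is named, an energy here is an electronic energy at ωB97M-V/def2-TZVP on geometries from B3LYP-D3(BJ)/def2-SVP in the gas phase and a barrier is counted from the minimum at the reactant end of the path. The step costs a barrier of 17.1 kcal/mol in electronic energy above the minimum at the reactant end of the path at ωB97M-V/def2-TZVP//B3LYP-D3(BJ)/def2-SVP in the gas phase. The blind forecast of 24.0 kcal/mol for the barrier in electronic energy above the minimum at the reactant end of the path at ωB97M-V/def2-TZVP//B3LYP-D3(BJ)/def2-SVP in the gas phase proved 6.9 kcal/mol too high.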